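How far along its path does the saddle point of this step lie, and where does that place it among the steps of its class?

At the reactant end of the path, before any bond has started to change, two molecules stand with no bond between them. The whole step as drawn is `C[CH:7]=[N+:6]=[N-:3].C/[CH:4]=[N:1]/c1ccc(F)cc1>>C[C@H:7]1[N:6]=[N:3][N:1](c2ccc(F)cc2)[C@@H:4]1C`. As drawn, from left to right, this step is a 1,3-dipolar cycloaddition of a diazo compound to an imine.

The diazo compound `C[CH:7]=[N+:6]=[N-:3]` supplies a chain of three reacting atoms: the carbon C7, the central nitrogen N6 and the terminal nitrogen N3. As drawn, N6 carries the formal positive charge and N3 the formal negative charge, C7 is doubly bonded to N6, and N6 is doubly bonded to N3. C7 bears one methyl group and one hydrogen, while N6 and N3 bear no group at all. The imine `C/[CH:4]=[N:1]/c1ccc(F)cc1` supplies two reacting atoms, C4 and N1, joined by a double bond. C4 bears one methyl group and one hydrogen, the same pair as on C7. N1 bears a phenyl ring directly, and that ring carries a fluorine at the position para to N1.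

Two new bonds must form between the partners. C7-C4 forms and joins the two carbon atoms. N3-N1 forms and joins the terminal nitrogen of the diazo compound to the imine nitrogen. No bond breaks outright. C7-N6 drops to a single bond, and C4-N1 drops to a single bond. N6-N3 is drawn as a double bond in the diazo compound and in the product alike.

The product `C[C@H:7]1[N:6]=[N:3][N:1](c2ccc(F)cc2)[C@@H:4]1C` holds a ring of five atoms, in the sequence C7, N6, N3, N1, C4 and back to C7. N6 and N3 are neutral as drawn. C7 and C4 are neighbouring ring carbons, each with its methyl group and its hydrogen, and each is a stereocentre as drawn. N1 is a ring nitrogen that still bears the para-fluorophenyl group. Between the two ends lies the saddle point, at which the reacting atoms form a ring of five atoms.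

A bond's progress is the share made of its change in Wiberg bond order from end to end of the path; the energies, electronic, in the gas phase, at B3LYP-D3(BJ)/def2-SVP, count from the complex of the two partners. The barrier comes to 18.1 kcal/mol, the reaction energy to -22.3 kcal/mol. At the saddle point C7-C4 measures 2.03 Å (bond order 0.47) and N3-N1 measures 2.34 Å (bond order 0.24). At the saddle point the two forming bonds have come 34% of their way on the mean; its class, 53 steps computed alike, has a median of 37%, with eight of ten from 33% to 41%: this step lies at the lower edge of that span, within a point of its end. Up to a reaction energy of -14.6 kcal/mol, their median, these steps make up the more downhill half, with saddle points at a median of 34%; the other half at 40%: in this class the bonds have come less far at the saddle points of the more downhill steps; this step is of the more downhill half. Its class beside two others computed alike, in the order of their median reaction energies; each gives that median and the median of how far the bonds have come at the saddle points: 239 steps of the kind a loss of carbon dioxide from a dioxazolone to an isocyanate (the Lossen type): -46.1 kcal/mol, 45%; this step's own class, 53 steps: -14.6 kcal/mol, 37%; 110 steps of the kind a Chugaev elimination: +5.0 kcal/mol, 46%. Of every 100 steps of this step's class 60 have the bond in C7-C4's place further along at the saddle point, 0 the one in N3-N1's place, and in 40 the two are level or no call can be made; in this step C7-C4 is the further along. A next step of this step's class has 4 points to allow for around the class's median: eight of ten or more of its steps keep within that; less far the more downhill that next step is.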